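You start with what sits at the atoms that react in `COC(=O)[C:3]#[N+:5][S-:1].c1cc([C:7]2=[CH:8]CCC2)co1>>COC(=O)[C:3]1=[N:5][S:1][C@@:7]2(c3ccoc3)CCC[C@@H:8]12`. The step drawn here, read from left to right, is a 1,3-dipolar cycloaddition of a nitrile sulfide to an alkene.

Take the left-hand molecule. What do you see along its reacting end? There is a chain of three atoms: C3, N5 and S1. C3 carries the methyl ester group through its carbonyl carbon, and it is triple-bonded to N5. N5 has a formal positive charge and bears nothing beyond C3 and S1. S1 ends the chain and has a formal negative charge.

Now take the second molecule, a cyclopentene. Its double bond is C8-C7, and the two ends of that bond differ. C7 carries a furan ring, joined through a ring carbon that is not next to the furan oxygen, and it has no hydrogen. C8 carries one hydrogen. Each of the two is also bonded to a methylene of the cyclopentene ring.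

Which atoms meet? You pair the ester-bearing end of the chain with the hydrogen-bearing alkene carbon: C3-C8 forms. The sulfur end goes to the furan-bearing carbon: S1-C7 forms. C8-C7 drops to a single bond. C3-N5, triple on the left, is a double bond on the right. No bond breaks.

What is new on the right? A five-membered ring of C3, N5, S1, C7 and C8 is fused to the carbocycle at C7 and C8. C7 now bears S1 and the furan ring, C8 bears C3 and keeps its hydrogen, and the formal charges on N5 and S1 are gone.

The geometries come from B3LYP-D3(BJ)/def2-SVP; the barriers, electronic energies in the gas phase, count from the complex of the two partners. The two molecules first bind to a complex that lies 11.2 kcal/mol below them at B3LYP-D3(BJ)/def2-SVP; from the separated molecules the saddle point stands at 0.1 kcal/mol: the barriers here count from the complex, where the climb starts. The depth of the complex is no sharp number here: in a double-zeta basis close partners borrow each other's basis functions, and that lowers both the complex and the transition state by a few kcal/mol against the separated molecules. From B3LYP-D3(BJ)/def2-SVP to B3LYP-D3(BJ)/def2-TZVP this step's barrier goes from 11.3 kcal/mol to 11.8 kcal/mol: by +0.5 kcal/mol. The class's own record, 667 steps computed alike: a median move of +0.7 kcal/mol, eight of ten from +0.1 kcal/mol to +1.1 kcal/mol: this step lies inside that span. A next step of this class computed alike: its barrier at B3LYP-D3(BJ)/def2-SVP plus the class's median, give or take 0.6 kcal/mol, is what to expect at B3LYP-D3(BJ)/def2-TZVP: it held in eight of ten or more of these steps. For this step the sum is 12.0 kcal/mol and the barrier at B3LYP-D3(BJ)/def2-TZVP 11.8 kcal/mol: 0.2 kcal/mol apart, within the allowance; taken as it is, the barrier at B3LYP-D3(BJ)/def2-SVP misses that at B3LYP-D3(BJ)/def2-TZVP by 0.5 kcal/mol; this step is itself among the 667 steps counted.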